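`COc1cccc([C:6]2=[CH:5][CH2:10][CH:11]=[CH:7][CH2:9]2)c1`

What happens in this step, and how much does its barrier depend on the kind of calculation, both here and on the next step of its class?

Start with what the drawing shows: a phenyl ring carrying a methoxy group sits on C6, and C6 stands right next to C9, one of the two carbons that give up a hydrogen. Here is the step as drawn: `COc1cccc([C:6]2=[CH:5][CH2:10][CH:11]=[CH:7][CH2:9]2)c1>>COc1cccc(-[c:6]2[cH:5][cH:10][cH:11][cH:7][cH:9]2)c1.[H][H]`. As drawn, from left to right, this step is a loss of dihydrogen from a cyclohexa-1,4-diene to an arene.

Take the reactant first. It holds two rings. The benzene ring bears the methoxy group meta to its link with the other ring, and that other ring has six carbon atoms and two double bonds.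

Now walk around that second ring by its labels. C6 carries the aryl group and is doubly bonded to C5. C5 is singly bonded to C10, C10 is singly bonded to C11, C11 is doubly bonded to C7, C7 is singly bonded to C9, and C9 is singly bonded to C6. C10 and C9 are the two methylene carbons, para to each other. C5, C11 and C7 each bear one hydrogen. C10 has C5 and C11 as neighbours, and C9 has C6 and C7.

Each methylene carbon gives up one hydrogen: H10 leaves C10, and H9 leaves C9. The H10-C10 bond breaks, the C9-H9 bond breaks, and a new bond forms between H10 and H9. Within the ring, C10-C5, C10-C11, C6-C9 and C9-C7 gain double-bond character, while C5-C6 and C7-C11 give up double-bond character.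

The product is a biaryl: the six carbons now form a second benzene ring, with one hydrogen on C10 and one on C9, joined through C6 to the methoxy-bearing ring, and H10 and H9 depart as dihydrogen.

The geometries come from B3LYP-D3(BJ)/def2-SVP; the barriers, electronic energies in the gas phase, count from the reactant at its lowest located minimum. At B3LYP-D3(BJ)/def2-SVP this step's barrier is 46.2 kcal/mol, at ωB97M-V/def2-TZVP 49.3 kcal/mol: a move by +3.1 kcal/mol. The 73 steps of its class computed alike show +3.6 kcal/mol in the median for that change, eight of ten between +3.2 kcal/mol and +4.0 kcal/mol: this step lies under the lower end of that span. What to allow for on a next step of this class computed alike: 0.4 kcal/mol around the barrier at B3LYP-D3(BJ)/def2-SVP with the class's median added, as in eight of ten or more of these steps. Tried on this step: 49.8 kcal/mol expected, 49.3 kcal/mol found at ωB97M-V/def2-TZVP: off by 0.5 kcal/mol, outside the allowance.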